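Which groups sit on the reacting atoms? They can be read off the step as drawn: `CCC[C:7](c1ccccc1)=[O+:3][BH3-:9]>>CCC[C@H:7](c1ccccc1)[O:3][BH2:9]`.

The step drawn here, read from left to right, is a hydride shift from boron to carbon in the Lewis adduct of a borane and a carbonyl compound.

What is the molecule on the left? It is a single species, a phenyl propyl ketone whose carbonyl oxygen O3 is bonded to the boron atom B9 of a borane. O3 carries a formal positive charge and B9 a formal negative charge. B9 bears three hydrogens, and H9 is one of them.

What stands at the carbon that receives the hydrogen? C7 is the carbonyl carbon, joined to O3 by a double bond. It carries the phenyl ring and the propyl chain, and as drawn it has no hydrogen on the left side.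

What is the molecule on the right? It is again a single species, an alkoxyborane, in which O3 links C7 to B9. Neither O3 nor B9 bears a formal charge here. C7 now has four different substituents, and the drawing gives it a defined configuration.

Which bonds are new, and which are gone? H9-C7 is the new bond. B9-H9 is lost, which leaves two hydrogens on B9. C7-O3 drops to a single bond.

In this class one molecule becomes another; energies, geometries and harmonic frequencies alike come from B3LYP-D3(BJ)/def2-SVP, gas phase; the two reaction energies told here are taken between the reactant and the product, each at its lowest located minimum, as the product side's energy less the reactant side's.

This step has an electronic reaction energy of -28.9 kcal/mol; with zero-point energy it stands at -27.1 kcal/mol: a correction of +1.8 kcal/mol.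

The correction is a change in zero-point energy, the energy that every vibration keeps even at absolute zero: no molecule is gained or lost here, so the correction reflects stiffer or softer vibrations, not more or fewer of them.

Leaving the class aside and counting all 14,077 computed steps in which one molecule becomes another, none larger than 26 non-hydrogen atoms, the corrections have their median at 0.0 kcal/mol; -0.9 kcal/mol to +1.8 kcal/mol holds four in five; for a step whose class is not counted, that gives: the electronic reaction energy as it stands, margin 1.8 kcal/mol.

In this class by itself 253 steps are counted: a median correction of +2.6 kcal/mol, with four in five from +2.1 kcal/mol to +2.8 kcal/mol; this step's own correction lies under that range.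

To estimate the reaction energy with zero-point energy of a further step of this class, add 2.6 kcal/mol to its electronic reaction energy and allow 0.5 kcal/mol, as far as that range reaches from the median; the two margins come from how far the corrections scatter; the error of the level itself is in neither.

On this step the coarser rule adds nothing: -28.9 kcal/mol against -27.1 kcal/mol computed, 1.8 kcal/mol apart, inside the coarser rule's margin of 1.8 kcal/mol.

By the class's median, -28.9 kcal/mol plus 2.6 kcal/mol, the estimate for this step is -26.3 kcal/mol: a gap of 0.8 kcal/mol to the computed -27.1 kcal/mol, outside the class's margin of 0.5 kcal/mol; here the class's rule comes nearer.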